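Start with what is drawn. In `C[N:2]=[CH2:4]` the nitrogen N2 carries a methyl group and is doubly bonded to C4, a methylene end with nothing but hydrogens on it. The partner `[NH2:1][NH2:8]` is two nitrogens joined by a single bond, N1 and N8, each holding two hydrogens. The products are `C[NH:2][CH3:4]` and `[H]/[N:1]=[N:8]/[H]`, so two hydrogens change hands in the same step. H1 leaves N1 and goes to carbon: H1-N1 breaks and C4-H1 forms. H8 leaves N8 and goes to nitrogen: N8-H8 breaks and N2-H8 forms. What stays behind adjusts as drawn: C4-N2 drops to a single bond, and N8-N1 rises to a double bond. At the saddle point the reacting atoms C4, N2, H8, N8, N1 and H1 form a ring of six atoms.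

The count of bonds is even on both sides: two bonds to hydrogen given up, two made, one double bond traded for another. How high is the climb to that ring, and where do the products end up against the starting pair? How much does each answer move when the same structures are scored by another functional with another basis set?

One convention comes ahead of any energy: what follows is electronic energy at B3LYP-D3(BJ)/def2-SVP in the gas phase wherever nothing else is named, with each barrier counted from the separated molecules. For the climb, the calculation gives a barrier of 22.5 kcal/mol in electronic energy above the separated molecules at B3LYP-D3(BJ)/def2-SVP in the gas phase. For the balance of the two sides it gives a reaction energy of 0.3 kcal/mol in electronic energy between the separate, relaxed molecules of the two sides at B3LYP-D3(BJ)/def2-SVP in the gas phase.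

Now the next functional by name. The calculation gives a barrier of 35.7 kcal/mol in electronic energy above the separated molecules at M06-2X/def2-TZVP//B3LYP-D3(BJ)/def2-SVP in the gas phase. Set against the geometry's own level, going from B3LYP-D3(BJ)/def2-SVP to M06-2X/def2-TZVP//B3LYP-D3(BJ)/def2-SVP, in electronic energy in the gas phase, raises the barrier, counted from the separated molecules, by 13.2 kcal/mol. The balance of the two sides comes out as a reaction energy of 2.6 kcal/mol in electronic energy between the separate, relaxed molecules of the two sides at M06-2X/def2-TZVP//B3LYP-D3(BJ)/def2-SVP in the gas phase.

Then the remaining functional. Here the calculation gives a barrier of 36.9 kcal/mol in electronic energy above the separated molecules at ωB97M-V/def2-TZVP//B3LYP-D3(BJ)/def2-SVP in the gas phase. Against the starting level, going from B3LYP-D3(BJ)/def2-SVP to ωB97M-V/def2-TZVP//B3LYP-D3(BJ)/def2-SVP, in electronic energy in the gas phase, raises the barrier, counted from the separated molecules, by 14.4 kcal/mol. For the two sides the calculation gives a reaction energy of 1.7 kcal/mol in electronic energy between the separate, relaxed molecules of the two sides at ωB97M-V/def2-TZVP//B3LYP-D3(BJ)/def2-SVP in the gas phase.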